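`C[S@:7]([CH2:9][CH3:3])=[N:5]C(=O)OCC#N`

Three bonds have to change, H3-N5, H3-C3 and C9-S7, in this reaction: `C[S@:7]([CH2:9][CH3:3])=[N:5]C(=O)OCC#N>>[CH2:3]=[CH2:9].C[S:7][NH:5]C(=O)OCC#N`. As drawn, from left to right, this step is a syn elimination of a sulfilimine over five centres, the nitrogen taking the beta hydrogen, giving an alkene and a sulfenamide.

On the left stands one molecule, a sulfilimine. Its sulfur, S7, carries a methyl group and an ethyl group, and a double bond joins it to N5. In the ethyl group, C9 is the methylene bonded to S7 and C3 is the methyl end, with H3 among its three hydrogens. N5 bears the carbonyl of a carbamate, and the single-bonded oxygen of that carbamate carries a cyanomethyl group. S7 is drawn with a defined configuration. On the right stand two molecules. One is ethene, built from C3 and C9 and their remaining hydrogens. The other is the sulfenamide, in which S7 bears the methyl group and a single bond to N5, and N5 bears the former H3 and the carbamate carbonyl. S7 carries no configuration mark there. H3 passes from C3 to N5: H3-C3 breaks and H3-N5 forms. C9-S7 breaks, which takes the two-carbon unit off the sulfur. C3-C9, drawn single on the left, rises to a double bond.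

By reaction energy is meant the difference between the separate, relaxed molecules of the two sides; electronic energies in the gas phase are used throughout; one set of geometries, optimised at B3LYP-D3(BJ)/def2-SVP, serves both levels. The reaction energy of this step is -2.9 kcal/mol at B3LYP-D3(BJ)/def2-SVP, 1.4 kcal/mol at ωB97M-V/def2-TZVP; that is a shift of +4.3 kcal/mol; the two levels give the reaction energy opposite signs. Among the 95 steps counted for this class, the median shift is +4.6 kcal/mol, with eight of ten between +3.8 kcal/mol and +5.8 kcal/mol; this step is among those counted and lies inside that span. On a further step of the class, its reaction energy at B3LYP-D3(BJ)/def2-SVP plus 4.6 kcal/mol stands for the one at ωB97M-V/def2-TZVP, give or take 1.2 kcal/mol (how far that span reaches from its median); that margin is on the change of level alone. This step by the rule: -2.9 kcal/mol plus 4.6 kcal/mol comes to 1.7 kcal/mol, where ωB97M-V/def2-TZVP gives 1.4 kcal/mol, 0.3 kcal/mol away, inside the margin; taken over unchanged, the value at B3LYP-D3(BJ)/def2-SVP would lie 4.3 kcal/mol from the one at ωB97M-V/def2-TZVP.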